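The ketene `CC(C)[C:4](C)=[C:1]=O` carries a methyl group and an isopropyl group on C4. C4 bears no hydrogen and is doubly bonded to C1, and C1 is doubly bonded to the ketene oxygen. The aldehyde `C[CH:6]=[O:2]` has a methyl group and a hydrogen on C6, and C6 is doubly bonded to O2.

What can these two molecules make? Two bonds form: C4-C6 joins the substituted ketene carbon to the aldehyde carbon, and C1-O2 joins the central ketene carbon to the aldehyde oxygen. In the same step C4-C1 drops to a single bond, and C6-O2 drops to a single bond. The whole change is `CC(C)[C:4](C)=[C:1]=O.C[CH:6]=[O:2]>>CC(C)[C@@:4]1(C)[C:1](=O)[O:2][C@H:6]1C`. The product is a lactone with a four-membered ring. In it, C4 has four carbon neighbours: the methyl carbon, the isopropyl carbon, C1 and C6. C6 has the methyl carbon, a hydrogen, O2 and C4 as neighbours. O2 is bonded to C1 and C6, and C1 keeps its other oxygen as a carbonyl group.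

Where, then, is the fork? Both paths involve the same bonds, and they go by the names of their products. The cis lactone path ends in `CC(C)[C@@:4]1(C)[C:1](=O)[O:2][C@H:6]1C`, and the trans lactone path ends in `CC(C)[C@@:4]1(C)[C:1](=O)[O:2][C@@H:6]1C`. The two drawn products carry the same configuration at C4 and opposite configurations at C6.

Which of the two should have the lower barrier? The forecaster reasoned that the cis lactone path would place the methyl group on C6 on the same side of the ring as the isopropyl group on C4. The forecaster reasoned that the trans lactone path would place that methyl group on the side of the methyl group on C4. It thought that the paths would differ mainly at the forming C4-C6 contact. The forecaster argued that the methyl group on C6 would begin to eclipse whichever group sat on its side. It reasoned that a branched isopropyl group would be the worse neighbour there. The forecaster expected that the trans lactone path would have the lower barrier.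

The level is ωB97M-V/def2-TZVP//B3LYP-D3(BJ)/def2-SVP in the gas phase and the energies are given in electronic energy, unless something else is named; a barrier is counted from the separated molecules. The blind forecast that the trans lactone path would have the lower barrier does not hold: the barrier in electronic energy above the separated molecules at ωB97M-V/def2-TZVP//B3LYP-D3(BJ)/def2-SVP in the gas phase on the trans lactone path, 26.5 kcal/mol, and that on the cis lactone path, 26.0 kcal/mol, are about the same.

What does each transition state look like? By bond order is meant the Wiberg bond order in the IAO basis, at B3LYP-D3(BJ)/def2-SVP. On the cis lactone path, the optimised structure has 2.30 Å for C4-C6 and 1.85 Å for C1-O2 at the transition state of the cis lactone path. Here on average the two forming bonds stand at 34% of their change in bond order. The same structure comes with a synchronicity of 0.94 at the transition state of the cis lactone path. At the transition state of the cis lactone path, C1-O2 and C4-C6 are about equally far along.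

Turning to the trans lactone path, the saddle point has 2.48 Å for C4-C6 and 1.70 Å for C1-O2 at the transition state of the trans lactone path. At this point on average the two forming bonds stand at 38% of their change in bond order. The structure comes with a synchronicity of 0.73 at the transition state of the trans lactone path. At the transition state of the trans lactone path, C1-O2 is further along than C4-C6. As for the place of these saddle points along the paths, the transition state is early in both paths.

How far apart are the two barriers? The barrier in electronic energy above the separated molecules at ωB97M-V/def2-TZVP//B3LYP-D3(BJ)/def2-SVP in the gas phase of the cis lactone path and that of the trans lactone path lie 0.5 kcal/mol apart, which counts as about the same. On that gap, the cis lactone path and the trans lactone path lie too close to name a winner.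

In what do the two saddle points differ? Start with the new carbon-carbon bond: C4-C6 at the transition state of the trans lactone path, 2.48 Å, is longer than that bond at the transition state of the cis lactone path, 2.30 Å. For the new carbon-oxygen bond, C1-O2 at the transition state of the trans lactone path, 1.70 Å, is shorter than that bond at the transition state of the cis lactone path, 1.85 Å. On the balance between the two forming bonds, the synchronicity at the transition state of the cis lactone path, 0.94, is larger than that at the transition state of the trans lactone path, 0.73. For their overall progress, the mean share of their change in bond order that the two forming bonds have made at the transition state of the trans lactone path, 38%, and that at the transition state of the cis lactone path, 34%, are about the same.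

What lies at the end of each path? Between the starting molecules and the two lactones, the reaction energy in electronic energy between the separate, relaxed molecules of the two sides at ωB97M-V/def2-TZVP//B3LYP-D3(BJ)/def2-SVP in the gas phase on the trans lactone path, -35.8 kcal/mol, is lower than that on the cis lactone path, -34.7 kcal/mol.

The method used for the geometries gives its own barriers: the barrier in electronic energy above the separated molecules at B3LYP-D3(BJ)/def2-SVP in the gas phase on the trans lactone path, 21.5 kcal/mol, and that on the cis lactone path, 22.3 kcal/mol, are about the same.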